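`C[CH2:7][OH:5].FC(F)[C:2](c1ccccc1Cl)=[O:8]`

What does replacing the ethyl group on C2 by a 2-chlorophenyl group do to the barrier and to the transition state of the double hydrogen transfer from ethanol to a difluoromethyl ketone?

The 2-chlorophenyl member is drawn as `C[CH2:7][OH:5].FC(F)[C:2](c1ccccc1Cl)=[O:8]>>C[CH:7]=[O:5].FC(F)[C@H:2](c1ccccc1Cl)[OH:8]`. In the ethyl member the ketone is `CC[C:2](C(F)F)=[O:8]`. In both members H7-C2 and H5-O8 form, while H7-C7 and O5-H5 break. C7-O5 rises to a double bond and C2-O8 drops to a single bond. C2 carries a difluoromethyl group in both members. The other group on C2 is the one that varies, and it sits directly on an atom that gains a bond. In the 2-chlorophenyl group the chlorine stands on the ring carbon next to the one bound to C2.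

In the forecaster's view, negative charge would gather on C2 as H7 arrives. The forecaster thought an ethyl group would offer nothing to stabilize that charge. It reasoned that the ring could spread the charge through conjugation. The forecaster argued that the chlorine would withdraw density inductively and that this would make C2 more electrophilic. The forecaster thought an aryl ketone would normally pay for losing conjugation between ring and carbonyl. It assumed that the chlorine would twist the ring partly out of the carbonyl plane, so that less of that conjugation would need to be given up. The forecaster concluded that the 2-chlorophenyl member would have the lower barrier, and it guessed a figure for the gap.

Energies are given in electronic energy at ωB97M-V/def2-TZVP//B3LYP-D3(BJ)/def2-SVP in the gas phase and a barrier is counted from the separated molecules, unless something else is named. On the order of the two barriers, the blind forecast that the 2-chlorophenyl member would have the lower barrier holds: the barrier in electronic energy above the separated molecules at ωB97M-V/def2-TZVP//B3LYP-D3(BJ)/def2-SVP in the gas phase for the 2-chlorophenyl member, 23.5 kcal/mol, is lower than that for the ethyl member, 28.3 kcal/mol. The blind forecast of 1.5 kcal/mol for the gap by which the 2-chlorophenyl member would lie below the other, both barriers taken in electronic energy above the separated molecules at ωB97M-V/def2-TZVP//B3LYP-D3(BJ)/def2-SVP in the gas phase, came out 3.3 kcal/mol too small. From one member to the other, the barrier in electronic energy above the separated molecules at ωB97M-V/def2-TZVP//B3LYP-D3(BJ)/def2-SVP in the gas phase of the ethyl member lies 4.8 kcal/mol above that of the 2-chlorophenyl member.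

Now the transition states. By bond order is meant the Wiberg bond order in the IAO basis, by charge the IAO charge, at B3LYP-D3(BJ)/def2-SVP. Along the path, the transition state is central in both members. The varied group stands on C2. The bonds to ask about then are H7-C2 and H7-C7, the two bonds of the hydrogen that moves to C2. At the transition state of the 2-chlorophenyl member, H7-C7 and H7-C2 are about equally far along. For the transfer of H5 to O8, at the transition state of the 2-chlorophenyl member, H5-O8 and O5-H5 are about equally far along. In the other member, H7-C2, H5-O8, H7-C7 and O5-H5 are about equally far along at the transition state of the ethyl member. Member against member, the two members are about the same in the share of its change in bond order that H7-C2 has made, the share of its change in bond order that H5-O8 has made, the share of its change in bond order that H7-C7 has made, the share of its change in bond order that O5-H5 has made, the charge on H7, the charge on C7, the charge on O5, the charge on H5 and the charge on O8, all at the transition state. At C2 itself, the calculation has a charge of 0.21 e on C2 at the transition state of the 2-chlorophenyl member beside a charge of 0.23 e on C2 at the transition state of the ethyl member.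

Where the step ends is the remaining question. For the two sides of the reaction, the reaction energy in electronic energy between the separate, relaxed molecules of the two sides at ωB97M-V/def2-TZVP//B3LYP-D3(BJ)/def2-SVP in the gas phase for the ethyl member, -3.8 kcal/mol, is higher than that for the 2-chlorophenyl member, -7.3 kcal/mol. To close, the barrier in electronic energy above the separated molecules at B3LYP-D3(BJ)/def2-SVP in the gas phase for the ethyl member, 19.0 kcal/mol, is higher than that for the 2-chlorophenyl member, 14.0 kcal/mol.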